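`[Pd+:1](<-[P:6](C(C)(C)C)(C(C)(C)C)C(C)(C)C)([c:4]1c(cc2c([nH]nc2NC(CCC)=O)c1F)-c1ccccc1)<-[OH:3][B-:5]1([c:2]2ccc(cc2)F)OCCO1`

Palladium Pd1 holds P6, the aryl carbon C4 and the hydroxy oxygen O3 on both sides of the step, and boron B5 keeps the ring it forms with an ethylene glycol unit. Oxygen O3 links Pd1 and B5 before the arrow and after it. The step is drawn here: `[Pd+:1](<-[P:6](C(C)(C)C)(C(C)(C)C)C(C)(C)C)([c:4]1c(cc2c([nH]nc2NC(CCC)=O)c1F)-c1ccccc1)<-[OH:3][B-:5]1([c:2]2ccc(cc2)F)OCCO1>>[Pd:1](<-[P:6](C(C)(C)C)(C(C)(C)C)C(C)(C)C)([c:4]1c(F)c2c(cc1-c1ccccc1)c(n[nH]2)NC(=O)CCC)(<-[OH:3][B:5]1OCCO1)[c:2]1ccc(cc1)F`. The aryl group at C4 is an indazole, its benzene ring fused to a ring that holds a pair of adjacent nitrogens, one of them carrying hydrogen. C4 sits between the carbon with a phenyl group and the carbon with a fluorine, and the ring carbon beside the other nitrogen carries a butanoyl amide. The phosphine is tri-tert-butylphosphine, bound through P6. OrbMol v2 (a neural network potential) yielded both geometries and energies. Boron B5 starts with a negative charge and with O3, the pair of ring oxygens and C2 as neighbours, C2 being the attached carbon of a para-fluorophenyl ring. Palladium starts with a positive charge. Both charges are gone after the arrow, and the fluorophenyl ring is the group that travels. The step is a transmetalation from a bound boronate. The bond Pd1-C2 is completed, and C2-B5 is lost. The drawing leaves several matters open. How far from palladium does the travelling ring begin, and how far along is the transfer at the top of the path? C2 already touches Pd1 at the start, though the drawing shows no bond between the two. Before the step Pd1-C2 is 2.34 Å, at the saddle point 2.14 Å, after the step 2.02 Å. C2-B5 is 1.63 Å before the step and 1.93 Å at the transition state. How do the groups round palladium stand during the transfer? At the transition state C2 stands opposite P6, and O3 opposite C4. No further arrangement of the groups round palladium was computed. What do the bonds that remain on palladium do meanwhile? Pd1-C4 stays at 1.99 Å throughout. Before the step Pd1-O3 is 2.13 Å, at the transition state 2.17 Å. At the transition state Pd1-P6 stands at 2.46 Å; it is 2.41 Å before the step and 2.54 Å after the step. What happens at boron as it gives up the ring? Before the step B5-O3 is 1.56 Å, at the transition state 1.47 Å, after the step 1.39 Å. The total of the angles between the oxygens at B5 moves from 325° through 339° at the saddle point to 360°. How much energy does the passage take, and how much does it release? Values are gas-phase electronic energy, counted from the starting form, except where stated. This step carries a barrier of 7.0 kcal/mol in electronic energy. The path was followed from one starting conformer. The end of the path faces 14.4 kcal/mol in electronic energy for the reverse step. The step ends 7.4 kcal/mol below its start in electronic energy. The potential stands in for ωB97M-V with def2-TZVPD. With thermal terms added, the path shows 5.1 kcal/mol as the free energy of activation at 298 K (low modes treated after Grimme). The free energy of the step at 298 K comes to -10.4 kcal/mol.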